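`O=[C:8]=[CH:4]F.CCO[CH:7]=[CH2:5]`

Start with the bonds. C4-C7 forms and C8-C5 forms, and that is how `O=C=CF` and `C=COCC` become `CCO[C@@H]1CC(=O)[C@H]1F`, a ring of four carbon atoms. Read the labels with me in `O=[C:8]=[CH:4]F.CCO[CH:7]=[CH2:5]>>CCO[C@H:7]1[C@H:4](F)[C:8](=O)[CH2:5]1`. C4 is the carbon that bears fluorine, and C8 is the carbonyl carbon next to it. C7 carries the ethoxy group, and C5 is the methylene end of the other molecule. C4-C8 drops to a single bond, and C5-C7 drops to a single bond.

Where do the structures come from? The saddle point and the minima on both sides of it were optimised at B3LYP-D3(BJ)/def2-SVP, and every other level was then applied to those same structures. What is open, then? How high is the barrier, and how does its value depend on the level you name beside it? You need a convention before any energy is said: unless something else is named, an energy here is an electronic energy at B3LYP-D3(BJ)/def2-SVP in the gas phase, and a barrier is counted from the separated molecules.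

Take the shifts one level after another, beginning with the same functional name in another basis set. Here, set against B3LYP-D3(BJ)/def2-SVP, B3LYP/6-31G(d)//B3LYP-D3(BJ)/def2-SVP raises the barrier, counted from the separated molecules, by 3.2 kcal/mol, both in electronic energy in the gas phase (this shift includes the effect of dropping the dispersion correction). What about the next functional name? There, set against B3LYP-D3(BJ)/def2-SVP, PBE0-D3(BJ)/def2-SVP//B3LYP-D3(BJ)/def2-SVP lowers the barrier, counted from the separated molecules, by 2.2 kcal/mol, both in electronic energy in the gas phase. Now come the two entries that share one name and differ in basis set. For one of them, set against B3LYP-D3(BJ)/def2-SVP, ωB97X-D/def2-SVP//B3LYP-D3(BJ)/def2-SVP raises the barrier, counted from the separated molecules, by 3.1 kcal/mol, both in electronic energy in the gas phase. For its partner, set against B3LYP-D3(BJ)/def2-SVP, ωB97X-D/def2-TZVP//B3LYP-D3(BJ)/def2-SVP raises the barrier, counted from the separated molecules, by 4.7 kcal/mol, both in electronic energy in the gas phase. One level remains, and set against B3LYP-D3(BJ)/def2-SVP, ωB97M-V/def2-TZVP//B3LYP-D3(BJ)/def2-SVP raises the barrier, counted from the separated molecules, by 4.8 kcal/mol, both in electronic energy in the gas phase.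

And the barriers themselves? You have every shift now, and the values they lead to can be set beside one another: keeping the structures of the saddle point and of the minima on both sides as B3LYP-D3(BJ)/def2-SVP gave them, the barrier in electronic energy above the separated molecules in the gas phase is 2.5 kcal/mol at B3LYP-D3(BJ)/def2-SVP, 5.7 kcal/mol at B3LYP/6-31G(d), 0.4 kcal/mol at PBE0-D3(BJ)/def2-SVP, 7.4 kcal/mol at ωB97M-V/def2-TZVP, 5.7 kcal/mol at ωB97X-D/def2-SVP and 7.3 kcal/mol at ωB97X-D/def2-TZVP.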